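`N#CC[S:8](=O)CC#N.Fc1c(F)c(F)c([C:7](=[O:4])[O:1][OH:9])c(F)c1F`

Question: what barrier and what reaction energy does each level of theory give for the step below, and how far do the barriers differ from level to level?

S8 carries a double-bonded oxygen and two cyanomethyl groups, each a methylene group bearing a cyano group. In the partner molecule, C7 carries the double-bonded oxygen O4, the single-bonded oxygen O1 and a six-membered ring with five fluorine atoms on it. O1 is bonded to O9, and O9 carries H9. Drawn in full, the reaction is `N#CC[S:8](=O)CC#N.Fc1c(F)c(F)c([C:7](=[O:4])[O:1][OH:9])c(F)c1F>>N#CC[S:8](=O)(CC#N)=[O:9].Fc1c(F)c(F)c([C:7]([OH:4])=[O:1])c(F)c1F`.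

Two bonds form, S8-O9 and H9-O4, and two break, O9-H9 and O9-O1. On the acid side, O1-C7 rises to a double bond and C7-O4 drops to a single bond. The step drawn here, read from left to right, is an oxidation of a sulfoxide to a sulfone by a peracid. The barrier is computed for the neutral sulfoxide and the neutral peracid in the gas phase, so it gives no rate, and this step alone does not show how a sulfoxide compares with its sulfide.

The saddle point and the minima on both sides were optimised at B3LYP-D3(BJ)/def2-SVP, and every other level is a single point on those geometries. How high is the barrier at each level? What reaction energy belongs to each? How far does each single point stand from the level of the geometry?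

The setting, unless another is named: electronic energy, B3LYP-D3(BJ)/def2-SVP, the gas phase, with a barrier measured from the separated molecules. For this saddle point the calculation finds a barrier of 10.4 kcal/mol in electronic energy above the separated molecules at B3LYP-D3(BJ)/def2-SVP in the gas phase. A single point on the same structures gives a barrier of 25.0 kcal/mol in electronic energy above the separated molecules at M06-2X/6-311+G(d,p)//B3LYP-D3(BJ)/def2-SVP in the gas phase. The remaining single point yields a barrier of 22.0 kcal/mol in electronic energy above the separated molecules at ωB97M-V/def2-TZVP//B3LYP-D3(BJ)/def2-SVP in the gas phase.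

Now the two sides of the step, the sulfoxide and peracid against the sulfone and carboxylic acid. The step has a -50.3 kcal/mol reaction energy in electronic energy between the separate, relaxed molecules of the two sides at B3LYP-D3(BJ)/def2-SVP in the gas phase. Next comes a -53.6 kcal/mol reaction energy in electronic energy between the separate, relaxed molecules of the two sides at M06-2X/6-311+G(d,p)//B3LYP-D3(BJ)/def2-SVP in the gas phase. The remaining single point yields a -67.9 kcal/mol reaction energy in electronic energy between the separate, relaxed molecules of the two sides at ωB97M-V/def2-TZVP//B3LYP-D3(BJ)/def2-SVP in the gas phase.

What separates the barriers, level by level? Taking the single points in the same order, going from B3LYP-D3(BJ)/def2-SVP to M06-2X/6-311+G(d,p)//B3LYP-D3(BJ)/def2-SVP, in electronic energy in the gas phase, raises the barrier, counted from the separated molecules, by 14.6 kcal/mol. For the remaining single point, going from B3LYP-D3(BJ)/def2-SVP to ωB97M-V/def2-TZVP//B3LYP-D3(BJ)/def2-SVP, in electronic energy in the gas phase, raises the barrier, counted from the separated molecules, by 11.6 kcal/mol.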